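`C/N=[CH:8]\[NH:2]/[C:4](N)=[N:1]/O`

C8-N1 to make, N2-C8 to break, in this rearrangement of one molecule: `C/N=[CH:8]\[NH:2]/[C:4](N)=[N:1]/O>>[H]/[N:2]=[C:4](\N)[N:1](O)/[CH:8]=N\C`. The steps of one class all share one pattern of changing bonds between the same elements; in this step a carbon-nitrogen bond forms, a carbon-nitrogen bond breaks, a carbon-nitrogen single bond becomes a double bond and a carbon-nitrogen double bond becomes a single bond; the members are steps that start from one molecule, taken from a public data set and computed anew. The class takes in which changing bonds share an atom and leaves out all else in a structure; in size the members go up to 9 non-hydrogen atoms.

Note to self, reading the reactant along its open chain. A methyl group sits on a nitrogen that is double-bonded to C8. C8 carries one hydrogen and a single bond to N2. N2 carries one hydrogen and a single bond to C4. C4 bears an amino group and has a double bond to N1. N1 bears a hydroxyl group. The path from C8 to N1 runs over N2 and C4, and those four atoms are the whole reacting set. C8-N1 is the new bond, and N2-C8 is lost in the same step. N2-C4 rises to a double bond. C4-N1 drops to a single bond. At the saddle point C8, N2, C4 and N1 form a ring of four atoms. In the product N1 has three single bonds, to the hydroxyl oxygen, to C4 and to C8, and the unit of C8 with its methyl-bearing nitrogen now hangs on N1. N2 is the chain end, bearing its hydrogen and the double bond to C4.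

The two barriers are taken from the minimum at the reactant end of the path; one level serves throughout, B3LYP-D3(BJ)/def2-SVP, for geometries and harmonic frequencies too; free energies are for an ideal gas at 1 atm, 298.15 K; in this class one molecule passes through the saddle point. A Gibbs free energy of activation adds to the electronic barrier the changes in zero-point energy, thermal enthalpy and, times minus the temperature, entropy. The electronic barrier of this step, 46.6 kcal/mol, becomes 44.8 kcal/mol in free energy: the correction amounts to -1.8 kcal/mol. Among 76 steps of this class the correction runs from -3.2 kcal/mol to -0.7 kcal/mol in four cases of five, with -1.8 kcal/mol as its median; the step told here lies inside that range. On a further step of the class take 1.8 kcal/mol off the electronic barrier and keep a margin of 1.4 kcal/mol: that held in at least four of five counted steps. Applied here the rule yields 44.8 kcal/mol, the calculation 44.8 kcal/mol; that leaves 0.0 kcal/mol, which is inside the margin.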